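`C[Si](C)(C)C[C@H:1]1[CH:8]=[CH:5][CH2:6][S:2]1(=O)=O`

The bonds that change are C1-S2, C6-S2, C1-C8, C5-C6 and C8-C5, and this is the reaction that involves them: `C[Si](C)(C)C[C@H:1]1[CH:8]=[CH:5][CH2:6][S:2]1(=O)=O>>C[Si](C)(C)C/[CH:1]=[CH:8]/[CH:5]=[CH2:6].O=[S:2]=O`. Two bonds break, C1-S2 and C6-S2, and no bond forms between atoms that were unconnected. The other three stay between the same pairs of carbons and change order: C1-C8 rises to a double bond, C5-C6 rises to a double bond, and C8-C5 drops to a single bond.

Start from the drawn reactant, `C[Si](C)(C)C[C@H:1]1[CH:8]=[CH:5][CH2:6][S:2]1(=O)=O`. It is a five-membered ring made of S2, C1, C8, C5 and C6. S2 is a sulfone sulfur, with two oxygens on it, and C1 and C6 are the two ring carbons bonded to it. C8 and C5 carry the one carbon-carbon double bond of the ring. C6 is a plain methylene. C1 has one hydrogen and the trimethylsilylmethyl group, and it is the drawn stereocentre.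

Now do the bookkeeping at each carbon. C1 gives up its bond to S2 and takes a double bond to C8 in exchange, and C6 does the same with C5. C8 and C5 end up joined by a single bond. No hydrogen changes its carbon, and the silicon with its three methyl groups stays out of the list of changing bonds. The sulfur leaves with both oxygens as sulfur dioxide, `O=S=O`. The four carbons stay connected as an open chain, the diene `[CH2:6]=[CH:5]/[CH:8]=[CH:1]/C[Si](C)(C)C`, with the double bond between C1 and C8 drawn trans. One molecule goes in and two come out.

How much energy does it take to reach the saddle point on the way from ring to diene?

No structure was relaxed in a solvent: each number there rests on single points at the gas-phase geometries and is set against the gas phase; energies are electronic, at B3LYP-D3(BJ)/def2-SVP, the barrier counted from the minimum at the reactant end of the path; 0.5 kcal/mol or less counts as about the same. The calculation arrives at a barrier of 17.3 kcal/mol in the gas phase. The conductor-like model lowers the barrier by 0.6 kcal/mol in acetonitrile and lowers it by 0.2 kcal/mol in toluene: the second counts as about the same as in the gas phase. SMD lowers the barrier by 0.3 kcal/mol in acetonitrile and lowers it by 0.1 kcal/mol in toluene: both count as about the same as in the gas phase. The conductor-like model and SMD lie within 0.5 kcal/mol of each other in the barrier, for each solvent. By charge is meant the IAO charge. The labelled atoms are S2 and the ring carbons C1, C8, C5 and C6 as drawn, and at them C1-S2 and C6-S2 break, C1-C8 and C5-C6 rise to double bonds, and C8-C5 drops to a single bond. The labelled atoms bear 0.59 e less charge, whatever its sign, at the transition state than at the reactant end of the path. In every 100 of the 7,221 steps computed alike whose labelled atoms bear over 0.10 e less charge, signs aside, at the transition state, acetonitrile in the conductor-like model lowers the barrier in 31, raises it in 32 and leaves it about the same in 37: this step belongs to the 31 with the lower barrier; in SMD acetonitrile leaves this step's barrier about the same. This step's gas-phase barrier is better taken from ωB97M-V/def2-TZVP, which on the same geometries gives 30.6 kcal/mol.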